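`C1CC[C:7]([CH:8]=[O:9])=[C:5]([CH3:3])C1>>C1CC/[C:7](=[CH:8]/[OH:9])[C:5](=[CH2:3])C1`

`c1coc([C:8]([C:7]2=[C:5]([CH3:3])CCCC2)=[O:9])c1>>c1coc(/[C:8](=[C:7]2\CCCC[C:5]2=[CH2:3])[OH:9])c1`

Each of the two reactions drawn here, read from left to right, is a [1,5] sigmatropic shift of hydrogen from a methyl group, cis to the carbonyl group, to the oxygen of an enone or enal, giving a dienol.

What stays the same in both reactions is the six-membered carbon ring with its double bond between C5 and C7, the methyl group of C3 on C5, and the carbonyl group C8-O9 on C7. The hydrogen member starts from an enal, in which C8 bears a hydrogen atom. The 2-furyl member starts from an enone, in which C8 bears a 2-furyl ring, joined through the ring carbon next to the furan oxygen. That group on C8 is the one change between the members. In each reaction H3 passes from C3 to O9: the bond H3-C3 breaks and the bond H3-O9 forms. Along the atoms between them, C3-C5 rises to a double bond, C5-C7 drops to a single bond, C7-C8 rises to a double bond and C8-O9 drops to a single bond. The varied group stands on an atom that forms and breaks no bond as drawn, directly next to O9, the atom that takes up H3. Each product is a dienol: C3 is a methylene end on C5, C7 is doubly bonded to C8, and O9 is a hydroxyl oxygen on C8, which keeps its hydrogen atom in the hydrogen member and its 2-furyl ring in the 2-furyl member.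

The barriers are given in electronic energy, in the gas phase; a barrier means, for both members, the height above the reactant at its lowest located minimum; gaps of 1.0 kcal/mol or less are left uncalled; no structure is optimised anew for either level: the geometries are those of B3LYP-D3(BJ)/def2-SVP. At M06-2X/def2-TZVP the barrier is 32.9 kcal/mol for the hydrogen member and 30.6 kcal/mol for the 2-furyl member; between the two lies a gap of 2.3 kcal/mol, the 2-furyl member being the lower. At ωB97M-V/def2-TZVP, the hydrogen member has a barrier of 33.2 kcal/mol and the 2-furyl member one of 31.7 kcal/mol, a gap of 1.5 kcal/mol with the 2-furyl member as the lower. Set against M06-2X/def2-TZVP, ωB97M-V/def2-TZVP moves the hydrogen member's barrier by +0.3 kcal/mol and the 2-furyl member's by +1.1 kcal/mol; taken as the 2-furyl member's barrier less the hydrogen member's, the gap is -2.3 kcal/mol at M06-2X/def2-TZVP and -1.5 kcal/mol at ωB97M-V/def2-TZVP, a move of 0.8 kcal/mol. With 199 pairs of 138 reactions of this class counted, the sizes of the moves have these medians: 0.6 kcal/mol for a barrier, 0.2 kcal/mol for a gap; for eight of ten gaps the move is 0.3 kcal/mol or less; of the 63 pairs with a called gap at M06-2X/def2-TZVP the order is the same at ωB97M-V/def2-TZVP for 56, the other way round for none and too close to call for 7; this pair is among those counted. As for a further pair of this class, the estimate of the gap at ωB97M-V/def2-TZVP is the gap at M06-2X/def2-TZVP, to within 0.3 kcal/mol in eight cases of ten; a single barrier is another matter: its median move, 0.6 kcal/mol, is at least twice the gap's, 0.2 kcal/mol; the 0.3 kcal/mol comes from the spread of the gaps' moves and says nothing of the error of either level. With 0.8 kcal/mol, the move of this pair's gap lies beyond the allowance of 0.3 kcal/mol; the order of the two holds, with the 2-furyl member the lower at M06-2X/def2-TZVP as at ωB97M-V/def2-TZVP.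

How often such an estimate holds was counted on some computed cases of the class; for further cases it may hold less often.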